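Which bonds have to be made and broken between the labelled atoms of this reaction: `COc1ccc([C:9](=[O:6])[CH:5]=[C:8]=[O:10])cc1.CO[C:2]#[CH:7]>>COc1ccc(-[c:9]2[o:6][c:2](OC)[cH:7][c:8](=[O:10])[cH:5]2)cc1`? As drawn, from left to right, this step is a [4+2] cycloaddition of an alpha-oxoketene with an alkyne to a 4H-pyran-4-one. Two bonds have to be made, O6-C2 and C8-C7, and no bond breaks outright; the rest of the change lies between atoms that are already joined.

The alpha-oxoketene `COc1ccc([C:9](=[O:6])[CH:5]=[C:8]=[O:10])cc1` carries its reacting atoms in a row. O6 is the ketone oxygen, double-bonded to C9. C9 also bears a para-methoxyphenyl group and is singly bonded to C5. C5 carries one hydrogen and is double-bonded to C8, the ketene carbon, which is in turn double-bonded to O10. The other molecule, `[CH:7]#[C:2]OC`, is methoxyacetylene: C2 and C7 are joined by a triple bond, C2 bears the methoxy group through its oxygen, and C7 bears one hydrogen.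

The two ends of the row, O6 and C8, are the atoms that take up the alkyne. O6 joins the methoxy-bearing C2, and C8 joins the hydrogen-bearing C7. Inside the row the drawn bonds shift: O6-C9 drops to a single bond, C9-C5 rises to a double bond, and C5-C8 drops to a single bond. C2-C7 goes from a triple bond to a double bond.

What is new in the product is a six-membered ring of one oxygen and five carbons. The methoxy group, the para-methoxyphenyl group and the carbonyl oxygen all stand on this ring.

Geometries from B3LYP-D3(BJ)/def2-SVP; on them electronic energies in the gas phase, barriers from the separated molecules. The barrier of this step: 8.9 kcal/mol at B3LYP/def2-SVP; 3.4 kcal/mol at B3LYP-D3(BJ)/def2-SVP; the move, -5.5 kcal/mol. Of its class 47 steps are computed alike: for them that move has a median of -5.9 kcal/mol, and eight of ten lie between -7.9 kcal/mol and -5.5 kcal/mol: this step lies at the upper edge of that span. A next step of this class computed alike: its barrier at B3LYP/def2-SVP plus the class's median, give or take 2.0 kcal/mol, is what to expect at B3LYP-D3(BJ)/def2-SVP: it held in eight of ten or more of these steps. Tried on this step: 3.0 kcal/mol expected, 3.4 kcal/mol found at B3LYP-D3(BJ)/def2-SVP: off by 0.4 kcal/mol, inside the allowance.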